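Start with the structures as drawn, `C/[C:7](=[CH:3]\CCCC[CH:6]=[CH2:9])[CH:8]=[CH2:4]>>C[C:7]1=[CH:8][CH2:4][CH2:9][C@@H:6]2CCCC[C@@H:3]21`. C7 carries a methyl group and stands between C3 and C8. C3 carries a chain of four methylene groups that ends at C6, and C6 is double-bonded to the methylene end C9. C4 is the methylene end on the other side of the conjugated pair of double bonds.

As drawn, from left to right, this step is an intramolecular Diels-Alder reaction.

Which bonds change? C3-C6 and C4-C9 form. C3-C7, C8-C4 and C6-C9 each drop to a single bond, and C7-C8 rises to a double bond. The product has two six-membered rings fused at C3-C6, and the transition state is cis.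

What should the step cost? The forecaster reasoned that the alkene carries no group to polarise it, so the barrier should come mainly from the intrinsic cost of bringing two neutral pi systems together. It reasoned that the tether should offset this by removing the translational and rotational penalty.

What should the step release? The forecaster reasoned that two pi bonds become two sigma bonds, so the reaction energy should be strongly negative. It expected the cis-fused skeleton and the lost diene conjugation to take a little of that back.

How high is the barrier? To answer, energies are given in electronic energy at ωB97M-V/def2-TZVP//B3LYP-D3(BJ)/def2-SVP in the gas phase and a barrier is counted from the reactant at its lowest located minimum, unless something else is named. The climb to the saddle point comes to a 27.6 kcal/mol barrier above the reactant at its lowest located minimum, in electronic energy at ωB97M-V/def2-TZVP//B3LYP-D3(BJ)/def2-SVP in the gas phase. The blind forecast of 27.0 kcal/mol for the barrier in electronic energy above the reactant at its lowest located minimum at ωB97M-V/def2-TZVP//B3LYP-D3(BJ)/def2-SVP in the gas phase was 0.6 kcal/mol too low, which counts as a hit.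

How does that number depend on the kind of energy? Zero-point energy enters with a 28.6 kcal/mol barrier above the reactant at its lowest located minimum, in electronic energy with zero-point energy at ωB97M-V/def2-TZVP//B3LYP-D3(BJ)/def2-SVP in the gas phase. Enthalpy then gives a 27.0 kcal/mol barrier above the reactant at its lowest located minimum, in enthalpy at ωB97M-V/def2-TZVP//B3LYP-D3(BJ)/def2-SVP in the gas phase. Free energy gives a 32.6 kcal/mol barrier above the reactant at its lowest located minimum, in free energy (harmonic, 1 atm) at ωB97M-V/def2-TZVP//B3LYP-D3(BJ)/def2-SVP in the gas phase. The treatment of low modes after Grimme gives each vibration an entropy between that of a harmonic oscillator and that of a free rotor, closer to the rotor the softer the vibration, while zero-point energy and enthalpy stay harmonic. That treatment yields a 31.1 kcal/mol barrier above the reactant at its lowest located minimum, in free energy (low modes after Grimme, 1 atm) at ωB97M-V/def2-TZVP//B3LYP-D3(BJ)/def2-SVP in the gas phase. A change of standard state gives a 32.6 kcal/mol barrier above the reactant at its lowest located minimum, in free energy (harmonic, 1 M) at ωB97M-V/def2-TZVP//B3LYP-D3(BJ)/def2-SVP in the gas phase and, with the low modes so treated, a 31.1 kcal/mol barrier above the reactant at its lowest located minimum, in free energy (low modes after Grimme, 1 M) at ωB97M-V/def2-TZVP//B3LYP-D3(BJ)/def2-SVP in the gas phase.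

What does the level of theory do? One set of structures, the saddle point and the minima on both sides as optimised at B3LYP-D3(BJ)/def2-SVP, gives a barrier in electronic energy above the reactant at its lowest located minimum in the gas phase of 21.5 kcal/mol at B3LYP-D3(BJ)/def2-SVP, 25.5 kcal/mol at M06-2X/6-311+G(d,p), 25.1 kcal/mol at ωB97X-D/def2-SVP, 28.4 kcal/mol at ωB97X-D/def2-TZVP and 27.6 kcal/mol at ωB97M-V/def2-TZVP. Each shift takes the geometry's own level as its reference: in electronic energy in the gas phase, the change from B3LYP-D3(BJ)/def2-SVP to M06-2X/6-311+G(d,p)//B3LYP-D3(BJ)/def2-SVP raises the barrier, counted from the reactant at its lowest located minimum, by 4.0 kcal/mol. Likewise, in electronic energy in the gas phase, the change from B3LYP-D3(BJ)/def2-SVP to ωB97X-D/def2-SVP//B3LYP-D3(BJ)/def2-SVP raises the barrier, counted from the reactant at its lowest located minimum, by 3.6 kcal/mol. One further pairing remains: in electronic energy in the gas phase, the change from B3LYP-D3(BJ)/def2-SVP to ωB97X-D/def2-TZVP//B3LYP-D3(BJ)/def2-SVP raises the barrier, counted from the reactant at its lowest located minimum, by 6.9 kcal/mol.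

Where does the step lead? The path ends with a reaction energy of -44.4 kcal/mol between the minima at the two ends of the path, in electronic energy at ωB97M-V/def2-TZVP//B3LYP-D3(BJ)/def2-SVP in the gas phase. The reactant and the product show a reaction energy of -43.6 kcal/mol between the reactant and the product, each at its lowest located minimum, in electronic energy at ωB97M-V/def2-TZVP//B3LYP-D3(BJ)/def2-SVP in the gas phase. A second level gives a reaction energy of -43.1 kcal/mol between the minima at the two ends of the path, in electronic energy at B3LYP-D3(BJ)/def2-SVP in the gas phase. As to the reaction energy, the blind forecast of -40.0 kcal/mol for the reaction energy in electronic energy between the reactant and the product, each at its lowest located minimum at ωB97M-V/def2-TZVP//B3LYP-D3(BJ)/def2-SVP in the gas phase was 3.6 kcal/mol too high.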